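The bonds to be made and broken can be read from `O=Cc1ccc([C:7]2=[CH:8][C:6](=[O:4])[C:10](=[O:5])[O:3]2)cc1>>O=Cc1ccc([C:7]([CH:8]=[C:6]=[O:4])=[O:3])cc1.[C-:10]#[O+:5]`: O3-C10 breaks, C10-C6 breaks, and neither product holds a bond between atoms that were apart in the reactant. The reactant `O=Cc1ccc([C:7]2=[CH:8][C:6](=[O:4])[C:10](=[O:5])[O:3]2)cc1` carries a five-membered ring of one oxygen and four carbons. Going round it from the oxygen, O3 is bonded to C7, C7 to C8 by a double bond, C8 to C6, C6 to C10, and C10 to O3. C6 bears the carbonyl oxygen O4 and C10 the carbonyl oxygen O5, so the two carbonyl carbons are neighbours in the ring, and O3 with C10 forms the ester link of a cyclic ester. C8 bears the one hydrogen of the ring. C7 carries an aryl group with a formyl group in the para position, and that aryl group passes through the reaction unchanged.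

The two breaking bonds share C10, and that atom leaves with O5 as carbon monoxide, `[C-:10]#[O+:5]`. C10-O5 rises to a triple bond as drawn in that product, where carbon bears the formal minus and oxygen the formal plus. The five-membered ring survives in neither product. What remains of it is the open chain of O3, C7, C8, C6 and O4 in `O=Cc1ccc([C:7]([CH:8]=[C:6]=[O:4])=[O:3])cc1`. O3-C7 rises to a double bond, and C7 is now a ketone carbon that still holds the aryl group. C8-C7 drops to a single bond. C6-C8 rises to a double bond, and C6 then stands between double bonds to C8 and O4, an acyl ketene. C6-O4 is drawn double on both sides. One molecule thus gives two. How high is the saddle point between these two ends?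

No structure was relaxed in a solvent: each number there rests on single points at the gas-phase geometries and is set against the gas phase; energies are electronic, at B3LYP-D3(BJ)/def2-SVP, the barrier counted from the minimum at the reactant end of the path; 0.5 kcal/mol or less counts as about the same. The fragmentation has a barrier of 28.1 kcal/mol in the gas phase. The conductor-like model raises the barrier by 3.4 kcal/mol in acetonitrile and raises it by 1.8 kcal/mol in toluene. SMD raises the barrier by 4.7 kcal/mol in acetonitrile and raises it by 2.9 kcal/mol in toluene. For acetonitrile SMD leaves the barrier 1.3 kcal/mol above the conductor-like model's, the larger of the two gaps between the models. By charge is meant the IAO charge. The labelled atoms are the ring atoms O3, C6, C7, C8 and C10 as drawn with the carbonyl oxygens O4 and O5, and the bonds that change at them are O3-C10 and C10-C6, which break, and O3-C7, C10-O5, C6-C8, C8-C7 and C6-O4, whose bond orders change. The labelled atoms bear about as much charge, whatever its sign, at the transition state as at the reactant end of the path. Take 100 steps computed alike whose labelled atoms bear about as much charge, signs aside, at the transition state: acetonitrile in the conductor-like model lowers the barrier in 48 of them, leaves it about the same in 35 and raises it in 17; this step is among the 17 with the higher barrier; in SMD acetonitrile raises this step's barrier.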